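Student: When this sulfine meets the cyclopentene ring with the ketone on it, which bonds change, and how high is the way across?

Tutor: Begin at the reactant end of the path, with the structures as drawn. The reaction is `[CH2:8]=[S+:4][O-:6].O=C(C(F)(F)F)[C:1]1=[CH:5]CCC1>>O=C(C(F)(F)F)[C@@:1]12CCC[C@@H:5]1[O:6][S:4][CH2:8]2`. Take the first partner, `[CH2:8]=[S+:4][O-:6]`, atom by atom. The methylene end is C8, and it is doubly bonded to S4. S4 carries the formal positive charge and is singly bonded to O6, which carries the formal negative charge. C8, S4 and O6 make a chain with S4 in the middle. The second partner, `O=C([C:1]1=[CH:5]CCC1)C(F)(F)F`, holds a ring of five carbons. Its double bond is C1-C5. C1 bears the ketone carbonyl group, and the carbonyl carbon also bears the trifluoromethyl group. C5 bears one hydrogen.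

Now read the right-hand side, `O=C(C(F)(F)F)[C@@:1]12CCC[C@@H:5]1[O:6][S:4][CH2:8]2`. The two ends of the chain, C8 and O6, have new partners there: C8 is bonded to C1, and O6 is bonded to C5. Two bonds form, C8-C1 and O6-C5. C1-C5 drops to a single bond. C8-S4 drops to a single bond. The new ring holds C1, C5, O6, S4 and C8, five atoms, and it shares C1-C5 with the carbon ring. C1 now has four bonds to carbon: the carbonyl carbon, C5, C8 and a ring methylene. S4 is bonded to C8 and O6 and carries no formal charge as drawn.

The step drawn here, read from left to right, is a 1,3-dipolar cycloaddition of a sulfine (a thiocarbonyl oxide) to an alkene. The ring that holds the reacting double bond sits under the dipole's middle atom, and the group on that ring's reacting carbon points away from that atom.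

Two conventions apply from here on. The level is B3LYP-D3(BJ)/def2-SVP in the gas phase and the energies are given in electronic energy, unless something else is named; a barrier is counted from the complex of the two partners. Also, by bond order is meant the Wiberg bond order in the IAO basis, by charge the IAO charge. The path has a single stage.

Look at the atom pairs C8 with C1 and O6 with C5. At 25% of the stretch of the path in which the bonds change the electronic energy at B3LYP-D3(BJ)/def2-SVP in the gas phase is 10.8 kcal/mol above the complex of the two partners, with C8-C1 at 2.62 Å (bond order 0.12), O6-C5 at 2.16 Å (0.21).

Where does the transition state lie? The transition state lies at 43% of the stretch of the path in which the bonds change. How high is it? The calculation finds a 14.1 kcal/mol barrier in electronic energy above the complex of the two partners at B3LYP-D3(BJ)/def2-SVP in the gas phase. Beside that number stands a 22.2 kcal/mol barrier in electronic energy above the complex of the two partners at ωB97M-V/def2-TZVP//B3LYP-D3(BJ)/def2-SVP in the gas phase. How far have the two forming bonds come at the transition state? The two forming bonds have made 37% of their change in bond order at the transition state, on average: by that measure (under 40% early, over 60% late) it is early; where it lies on the way, in per cent of the stretch, is another measure.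

Now return to C8-C1 and O6-C5. At 49% of the stretch of the path in which the bonds change the electronic energy at B3LYP-D3(BJ)/def2-SVP in the gas phase is 13.5 kcal/mol above the complex of the two partners, with C8-C1 at 2.35 Å (bond order 0.35), O6-C5 at 1.87 Å (0.53). At 49% of that stretch the path is not yet at its end: the energy there lies 44.9 kcal/mol above the minimum at the product end of the path. For the step as drawn, the calculation gives a reaction energy in electronic energy between the minima at the two ends of the path at B3LYP-D3(BJ)/def2-SVP in the gas phase that comes to -31.4 kcal/mol. Oxidised sulfur needs a larger basis than def2-SVP. On the same geometries the more reliable ωB97M-V/def2-TZVP gives this step a reaction energy of -26.7 kcal/mol.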